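`O=c1o[cH:1][cH:8][cH:5][c:4]1F.COB(OC)[C:7]#[CH:6]>>COB(OC)[C:7]1=[CH:6][C@@H:1]2OC(=O)[C@@:4]1(F)[CH:5]=[CH:8]2`

`O=c1o[cH:1][cH:8][cH:5][c:4]1C(F)(F)F.COB(OC)[C:7]#[CH:6]>>COB(OC)[C:7]1=[CH:6][C@H:1]2OC(=O)[C@:4]1(C(F)(F)F)[CH:5]=[CH:8]2`

As drawn, from left to right, either reaction is a Diels-Alder reaction of a 2-pyrone with an alkyne.

In both reactions the partner of the pyrone is the same terminal alkyne: C6 carries hydrogen, and C7 carries a boron atom with two methoxy groups. Both pyrones share one six-membered ring of five carbons and one oxygen. The ring oxygen is bonded to C1 and to the carbonyl carbon, and the carbonyl carbon is bonded to C4. The remaining ring atoms form the diene, in which the double bonds C4-C5 and C8-C1 are linked through C5-C8. The alkyne adds across the two ends of this diene. Two bonds form, C4-C7 and C1-C6, and no bond breaks. C4-C5 and C8-C1 drop to single bonds, C5-C8 rises to a double bond, and the triple bond C7-C6 drops to a double bond. The one group that is changed stands on C4: a fluorine atom in the fluoro member, and a trifluoromethyl group, attached through its carbon, in the trifluoromethyl member. This group therefore sits directly on a reacting atom, one that gains a bond to C7. Each product is a bicyclic lactone with C1 and C4 as bridgeheads. Three bridges join them: the alkene C5-C8, the boron-bearing alkene C7-C6, and the oxygen and carbonyl carbon of the lactone.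

A gap is called only where it is larger than 1.0 kcal/mol; the energies at both levels rest on the geometries optimised at B3LYP-D3(BJ)/def2-SVP; all barriers here are electronic energies in the gas phase; the two barriers have one kind of zero: the separated molecules.

At B3LYP-D3(BJ)/def2-SVP the calculation gives 11.7 kcal/mol for the fluoro member and 12.4 kcal/mol for the trifluoromethyl member; at 0.7 kcal/mol apart the two are too close to call.

At ωB97M-V/def2-TZVP, the fluoro member has a barrier of 18.2 kcal/mol and the trifluoromethyl member one of 19.5 kcal/mol; the fluoro member's is the lower by 1.3 kcal/mol.

Going from B3LYP-D3(BJ)/def2-SVP to ωB97M-V/def2-TZVP, the barrier of the fluoro member moves by +6.5 kcal/mol, that of the trifluoromethyl member by +7.1 kcal/mol; the gap between the two, counted as the trifluoromethyl member's barrier less the fluoro member's, changes from +0.7 kcal/mol to +1.3 kcal/mol, by 0.6 kcal/mol.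

For the 533 pairs counted in this class, which 315 reactions make up, 4.6 kcal/mol is the median size of a barrier's move and 0.6 kcal/mol that of a gap's; eight of ten gaps move by 1.4 kcal/mol or less; the order that is called at B3LYP-D3(BJ)/def2-SVP, in 344 pairs, stands at ωB97M-V/def2-TZVP in 251, is turned round in 14 and is too close to call in 79; this pair is among those counted.

Where a further pair of the class comes in, what the gap is at B3LYP-D3(BJ)/def2-SVP serves as the estimate at ωB97M-V/def2-TZVP, and 1.4 kcal/mol is what eight of ten keep within; a barrier by itself moves by 4.6 kcal/mol in the median, at least twice as far as a gap (0.6 kcal/mol); none of these numbers says how accurate either level is.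

For this pair the gap's move is 0.6 kcal/mol: within the 1.4 kcal/mol of eight in ten; at B3LYP-D3(BJ)/def2-SVP the two are too close to call; at ωB97M-V/def2-TZVP the fluoro member has the lower barrier.

How often such an estimate holds was counted on some computed cases of the class; for further cases it may hold less often.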